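Take the ring of five atoms in which the bonds change at the transition state of this reaction: `C[C:2]#[N+:8][O-:3].CO/[CH:7]=[CH:4]/C=O>>CO[C@H:7]1[C:2](C)=[N:8][O:3][C@@H:4]1C=O`. Which atoms are they? C2, N8 and O3 come from the nitrile oxide `CC#[N+][O-]`, and C7 and C4 come from the alkene `CO/C=C/C=O`.

Look at the nitrile oxide. Its chain runs from C2, which bears a methyl group, through N8 to O3. As drawn, a triple bond joins C2 to N8, N8 has a formal plus charge and O3 has a formal minus charge.

Now the partner. A double bond joins C7 to C4. C7 bears the methoxy group, C4 bears the formyl group, and each of these carbons has one hydrogen. The two groups are drawn on opposite sides of the double bond.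

How do the two molecules join? The ends of the chain, C2 and O3, take on new neighbours: C2-C7 forms and O3-C4 forms. These are the two new bonds of the step, and they place C2 beside the carbon with the methoxy group and O3 beside the carbon with the formyl group.

What happens to the bonds already there? C2-N8 drops to a double bond, and C7-C4 drops to a single bond. A single bond joins N8 to O3 as drawn on both sides of the arrow.

Count the neighbours to check this. C2 has two in the nitrile oxide, the methyl carbon and N8, and three in the product, with C7 added. O3 has one in the nitrile oxide, N8, and two in the product, N8 and C4.

What does the product look like? `CO[C@H:7]1[C:2](C)=[N:8][O:3][C@@H:4]1C=O` is an isoxazoline, a five-membered ring that runs C2, N8, O3, C4, C7 and back to C2. N8 and O3 carry no formal charge in it, and C7 and C4 are drawn as stereocentres. The methyl, methoxy and formyl groups stand on the same atoms as before.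

So how high is the pass between the partners and this ring?

Energies are electronic, at B3LYP-D3(BJ)/def2-SVP; the barrier is counted from the complex of the two partners; each number in a solvent rests on single points at the gas-phase geometries and is set against the gas phase; 0.5 kcal/mol or less counts as about the same. The calculation gives the step a barrier of 17.7 kcal/mol in the gas phase. Acetonitrile raises the barrier by 1.7 kcal/mol in the conductor-like model and raises it by 1.6 kcal/mol in SMD. Toluene raises the barrier by 0.9 kcal/mol in the conductor-like model and raises it by 1.2 kcal/mol in SMD. In the conductor-like model the barrier comes out 0.8 kcal/mol higher in acetonitrile than in toluene. Charges are IAO charges. The labelled atoms are C2, N8 and O3 of the nitrile oxide and C7 and C4 of the alkene: C2-C7 and O3-C4 form, C2-N8 drops to a double bond, C7-C4 drops to a single bond, and N8-O3 is drawn single on both sides. Signs aside, the labelled atoms bear 0.26 e less charge at the transition state than at the reactant end of the path. In every 100 steps computed alike whose labelled atoms bear over 0.10 e less charge, signs aside, at the transition state, acetonitrile in the conductor-like model lowers the barrier in 31, raises it in 33 and leaves it about the same in 36: this step belongs to the 33 with the higher barrier; in SMD acetonitrile raises this step's barrier.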